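Which bonds change in the step `CC(C)C[C:3]1=[C:6](C)[CH2:7][O:8][C:2](=O)[CH2:1]1>>CC(C)C[C:3]([C:6](C)=[CH2:7])=[CH2:1].O=[C:2]=[O:8]`, and what barrier does it carry? C3 bears an isobutyl group and C6 a methyl group, and these two carbons are joined by the double bond of the ring. C1 and C7 are methylene groups, each next to one end of that double bond: C1 stands on C3, and C7 stands on C6. C2 is the carbonyl carbon of a cyclic ester; it bears the carbonyl oxygen and is bonded to C1 and to the ring oxygen O8, and O8 is in turn bonded to C7. As drawn, from left to right, this step is a retro-hetero-Diels-Alder loss of carbon dioxide from a 3,6-dihydro-2-pyranone to a diene. The reactant `C[C:6]1=[C:3](CC(C)C)[CH2:1][C:2](=O)[O:8][CH2:7]1` has six ring atoms, in the sequence C1, C2, O8, C7, C6, C3, and five of them are carbon. Two bonds of this ring break: C1-C2, between the carbonyl carbon and the methylene carbon C1, and C7-O8, between the ring oxygen and the methylene carbon C7. C3-C6 drops to a single bond. C1-C3 rises to a double bond, and C6-C7 rises to a double bond as well. O8-C2 also rises to a double bond, and C2 now bears two doubly bonded oxygens. C1 and C7 each keep their two hydrogens, the isobutyl group stays on C3, and the methyl group stays on C6. No ring remains in the products, the open-chain diene `C=C(C)C(=C)CC(C)C` and carbon dioxide `O=C=O`. Both barriers are electronic energies in the gas phase, counted from the reactant at its lowest located minimum, on geometries from B3LYP-D3(BJ)/def2-SVP. From B3LYP/def2-SVP to B3LYP-D3(BJ)/def2-SVP this step's barrier goes from 40.7 kcal/mol to 40.0 kcal/mol: by -0.7 kcal/mol. The 476 steps of its class computed alike show -1.0 kcal/mol in the median for that change, eight of ten between -1.7 kcal/mol and -0.1 kcal/mol: this step lies inside that span. The barrier at B3LYP/def2-SVP with the class's median added came within 0.9 kcal/mol of the barrier at B3LYP-D3(BJ)/def2-SVP in eight of ten or more of these steps: allow for as much on a next step of the class. Tried on this step: 39.7 kcal/mol expected, 40.0 kcal/mol found at B3LYP-D3(BJ)/def2-SVP: off by 0.3 kcal/mol, inside the allowance.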